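`C/[C:7](C1OCCO1)=[S+:2]\[O-:6].FC(F)(F)[C:9]#[CH:4]>>C[C@@:7]1(C2OCCO2)[S:2][O:6][C:9](C(F)(F)F)=[CH:4]1`

`CCC/[C:7](C)=[S+:2]/[O-:6].FC(F)(F)[C:9]#[CH:4]>>CCC[C@:7]1(C)[S:2][O:6][C:9](C(F)(F)F)=[CH:4]1`

Read from left to right, both reactions drawn here are of one class: each is a 1,3-dipolar cycloaddition of a sulfine (a thiocarbonyl oxide) to an alkyne.

The single change between the two structures is the group on C7: the 1,3-dioxolan-2-yl member carries a 1,3-dioxolan-2-yl group there, a saturated ring of five atoms with two oxygens, attached through the carbon that lies between them, and the propyl member carries an unbranched chain of three carbons. Everything else is common to the two reactions. C7 also bears a methyl group and is doubly bonded to S2, and S2 bears O6; the drawing puts a formal positive charge on S2 and a formal negative charge on O6. The partner in both is the same terminal alkyne, in which C4 bears hydrogen and C9 bears a trifluoromethyl group. Two bonds form: C7-C4 and O6-C9. No bond breaks as drawn. The C7-S2 double bond drops to a single bond, and C4-C9, triple in the alkyne, is a double bond in the product. C7 is an atom that gains a bond, so the changed group stands directly on a reacting atom. Each product is a neutral ring of five atoms, C7, S2, O6, C9 and C4, in which C7 holds four groups: S2, C4, the methyl group and the changed group.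

The two barriers have one kind of zero: the separated molecules; a gap is called only where it is larger than 1.0 kcal/mol; all barriers here are electronic energies in the gas phase; the energies at both levels rest on the geometries optimised at B3LYP-D3(BJ)/def2-SVP. At M06-2X/def2-TZVP one finds a barrier of 21.1 kcal/mol for the 1,3-dioxolan-2-yl member and of 22.5 kcal/mol for the propyl member; the 1,3-dioxolan-2-yl member's is the lower by 1.4 kcal/mol. The 1,3-dioxolan-2-yl member's barrier stands at 20.6 kcal/mol and the propyl member's at 22.1 kcal/mol at ωB97M-V/def2-TZVP: the 1,3-dioxolan-2-yl member has the lower one, by 1.5 kcal/mol. From M06-2X/def2-TZVP to ωB97M-V/def2-TZVP the 1,3-dioxolan-2-yl member's barrier moves by -0.5 kcal/mol and the propyl member's by -0.4 kcal/mol; the gap, the propyl member's barrier less the 1,3-dioxolan-2-yl member's, goes from +1.4 kcal/mol to +1.5 kcal/mol: a move of 0.1 kcal/mol. For the 566 pairs counted in this class, which 461 reactions make up, a single barrier moves by a median of 0.6 kcal/mol, the gap of a pair by a median of 0.2 kcal/mol, signs left aside; eight of ten gaps keep within 0.5 kcal/mol; 259 of the pairs have a gap that is called at M06-2X/def2-TZVP: at ωB97M-V/def2-TZVP the order is kept in 251 of these, turned round in none and too close to call in 8; the count holds this pair too. When a further pair of the class is taken up, what the gap is at M06-2X/def2-TZVP serves as the estimate at ωB97M-V/def2-TZVP, and 0.5 kcal/mol is what eight of ten keep within; the barriers themselves move at least twice as far: 0.6 kcal/mol in the median against 0.2 kcal/mol; what is counted is how the change of level carries through a pair, not the error of either level. This pair's own move of the gap, 0.1 kcal/mol, lies within the 0.5 kcal/mol of eight in ten; the order of the two holds, with the 1,3-dioxolan-2-yl member the lower at M06-2X/def2-TZVP as at ωB97M-V/def2-TZVP.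

How often such an estimate holds was counted on some computed cases of the class; for further cases it may hold less often.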